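One bond has to be made and one broken in `N#[C:4][C@H:6](O)/[CH:8]=[N:3]/N>>N#[C:4][N:3](N)/[CH:8]=[CH:6]/O`. N3-C4 forms and C6-C4 breaks. A class means here the same pattern of bonds that form, break or change their order, between the same elements; its members are steps of two public data sets, computed anew. The reactant is an open chain built around a cyanohydrin carbon: C6 carries the cyano group through C4, a hydroxyl group, one hydrogen and C8, four different substituents, and it is drawn as a stereocentre. This end of the chain is a hydrazone: C8 carries one hydrogen and a double bond to N3, and N3 carries an amino group. C4 is the carbon of the cyano group, triply bonded to a terminal nitrogen. Both structures are neutral, with no formal charge on any atom. The step shifts the cyano group across the three-atom unit C6, C8, N3, from C6 to N3, and C4 keeps its triple bond throughout. C6-C8 rises to a double bond and C8-N3 drops to a single bond. No hydrogen changes its atom: the hydroxyl group stays on C6, the amino group stays on N3, and C6 and C8 each keep their one hydrogen. At the saddle point the reacting atoms N3, C4, C6 and C8 form a ring of four atoms. The product is an enol: N3 now bears the cyano group beside its amino group and C8, and C6 now bears a hydroxyl group and one hydrogen at its new double bond. Geometries from B3LYP-D3(BJ)/def2-SVP; on them electronic energies in the gas phase, barriers from the minimum at the reactant end of the path. Between M06-2X/def2-TZVP and ωB97M-V/def2-TZVP this step's barrier moves by -0.1 kcal/mol: from 70.3 kcal/mol to 70.2 kcal/mol. Among the 282 steps of its class computed alike the median move is -0.1 kcal/mol; between -0.8 kcal/mol and +1.0 kcal/mol lie eight of ten: this step lies inside that span. A small median move, -0.1 kcal/mol: what counts on a next step of this class computed alike is the allowance, 1.1 kcal/mol around the barrier at M06-2X/def2-TZVP with the median added: it held in eight of ten or more of these steps. On this step itself 70.3 kcal/mol with the median added gives 70.2 kcal/mol, 0.0 kcal/mol from the 70.2 kcal/mol at ωB97M-V/def2-TZVP: within that allowance; without the median added the miss is 0.1 kcal/mol; this step is one of the 282 steps counted.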